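Problem. A hydroxycyclobutyl formate rearranges in a single step to a ketone that carries a five-membered cyclic hemiacetal: `C[C:2]1([OH:5])C(O[CH:9]=[O:8])C[CH2:1]1>>C[C:2](C1C[CH2:1][CH:9]([OH:8])O1)=[O:5]`. What barrier does the calculation give for this step, and what are the four lengths of the forming and breaking bonds at the transition state? On the convention for the answer: the level is B3LYP-D3/TZVP in the gas phase and the energies are given in electronic energy, unless something else is named; a barrier is counted from the reactant as the data set optimised it on its own. The RGD1 data set gives the energies, at B3LYP-D3/TZVP; ours, on the set's geometries, are the bond orders and charges, at B3LYP-D3(BJ)/def2-SVP; the set assigned the saddle point to this reaction with a trained classifier, and it reports no path followed from it at a DFT level.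

Solution. Read the structures side by side. In the reactant `C[C:2]1([OH:5])[CH2:1]CC1O[CH:9]=[O:8]`, C2 is a ring carbon of the cyclobutane that bears a methyl group and the hydroxyl group O5-H5. C1 is the ring methylene next to it. The other ring neighbour of C2 carries the formate ester, whose formyl carbon is C9 and whose carbonyl oxygen is O8. In the product `C[C:2](=[O:5])C1C[CH2:1][CH:9]([OH:8])O1`, the four-membered ring is gone. C1-C2 breaks and C9-C1 forms, so C1 now sits in a five-membered ring that contains the former ester oxygen. The hydroxyl hydrogen changes oxygens: O5-H5 breaks and O8-H5 forms. C2-O5 rises to a double bond, which gives the methyl ketone, and C9-O8 drops to a single bond, which gives the hemiacetal hydroxyl group. The six reacting atoms O5, C2, C1, C9, O8 and H5 form a ring of six at the transition state.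

How high would one put the barrier from the structures alone? The forecaster reasoned that a carbon handed from one carbon to another should build up charges that no neighbouring group could steady, a partly mistaken premise, since the hydroxyl oxygen can steady a positive charge on C2. It thought that opening the small ring and the six-membered arrangement should take something off the cost. For the geometry, the forecaster pictured the ring bond as clearly stretched, and it expected the new carbon-carbon contact to be the longer of the two.

Now the energies. The calculation gives a barrier in electronic energy at B3LYP-D3/TZVP in the gas phase (above the reactant as the data set optimised it on its own) that comes to 64.0 kcal/mol. On the barrier: the blind forecast of 38.0 kcal/mol for the barrier in electronic energy at B3LYP-D3/TZVP in the gas phase (above the reactant as the data set optimised it on its own) came out 26.0 kcal/mol too low. For the balance between the two sides the calculation gives a reaction energy in electronic energy at B3LYP-D3/TZVP in the gas phase (between the molecules of the two sides, each as the data set optimised it on its own) that comes to -12.2 kcal/mol. The way back then has a reverse barrier of 76.2 kcal/mol in electronic energy at B3LYP-D3/TZVP in the gas phase (above the product as the data set optimised it on its own).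

Next, the geometry. The calculated saddle point shows C9-C1 at 2.30 Å and O8-H5 at 1.34 Å and C1-C2 at 2.31 Å and O5-H5 at 1.10 Å at the transition state. On the new carbon-carbon bond: the forecast of 2.25 Å for C9-C1 came out 0.05 Å too short, which counts as a hit. On the ring bond: the forecast of 2.10 Å for C1-C2 came out 0.21 Å too short.

How far has each bond changed in this one picture? A word on the measures used: charges are IAO charges and bond orders are Wiberg bond orders in the IAO basis, at B3LYP-D3(BJ)/def2-SVP on the data set's geometries. For the two carbon-carbon bonds, C1-C2 has made 63% of its change in bond order at the transition state, and C9-C1 has made 37% of its change in bond order. C1-C2 is further along than C9-C1 at the transition state. For the hydrogen between the two oxygens, O5-H5 has made 35% of its change in bond order at the transition state, and O8-H5 has made 33% of its change in bond order. O5-H5 and O8-H5 are about equally far along at the transition state. Over the whole set, the four forming and breaking bonds have made 42% of their change in bond order on average at the transition state, and the saddle point is central.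

Where does the charge sit on the carbon that changes partners? The calculation finds C1 with a charge of -0.44 e at the transition state, flanked by C2 with a charge of 0.33 e and C9 with a charge of 0.34 e.

Answer: a barrier of 64.0 kcal/mol in electronic energy at B3LYP-D3/TZVP in the gas phase (above the reactant as the data set optimised it on its own); C9-C1 at 2.30 Å and O8-H5 at 1.34 Å and C1-C2 at 2.31 Å and O5-H5 at 1.10 Å at the transition state.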